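Question: for the rearrangement `C[C:9]1([N:6](O)[CH:5]=O)N[NH:7]1>>C/[C:9](N[NH:7][CH:5]=O)=[N:6]/O`, what would somebody who sees only the structures forecast for the barrier, for the changing bonds at the saddle point and for the look of the transition state, and what does the calculation give?

To the forecaster the step was a transfer of the formyl group from one nitrogen to another, joined to the opening of the three-membered ring. It pictured all the changes happening in one motion through a four-centre arrangement of the reacting atoms. The forecaster reasoned that such a tight arrangement would give the migrating carbonyl carbon poor orbital overlap, and that this alone should cost energy. Against that, the forecaster argued that the opening of the small ring and the conjugation gained in the product should make the step run strongly toward the product, and that this should bring the barrier below that of an acyl shift in an open chain. The forecaster thought the lone pair on N7 a reasonable nucleophile toward C5. It reasoned that the hydroxyl group on N6 should make N6 a tolerable leaving group. From the two opposing effects the forecaster concluded that the barrier should be of middling height. The forecaster inferred that a product so much more stable than the reactant should keep the transition state from being late, and it judged the transition state to be central. For C5-N6 and N7-C5 the forecaster expected partial-bond lengths, and it expected the forming N7-C5 contact to be the shorter one.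

Now the structures themselves. In the reactant `C[C:9]1([N:6](O)[CH:5]=O)N[NH:7]1` the carbon C9 carries a methyl group, belongs to a ring of three atoms with N7 and a second nitrogen, and is bonded to N6, which bears a hydroxyl group and the formyl carbon C5. In the product `C/[C:9](=[N:6]/O)N[NH:7][CH:5]=O` the chain is open. Between the two pictures N7-C9 breaks, C5-N6 breaks, N7-C5 forms, and C9-N6 rises to a double bond. The atoms C9, N6, C5 and N7 make up a ring of four at the transition state.

For the geometry of that ring the calculation gives lengths of 1.85 Å for N7-C9 and 1.83 Å for C5-N6 and 1.90 Å for N7-C5 at the transition state. At the formyl carbon, C5-N6 at the transition state, 1.83 Å, is shorter than N7-C5, 1.90 Å. The forecaster's guess that the forming N7-C5 contact would be the shorter one does not hold. A word on definitions comes next: bond orders are Wiberg bond orders in the IAO basis and charges are IAO charges, at B3LYP-D3(BJ)/def2-SVP on the data set's geometries. The calculation gives a bond order of 0.48 for C5-N6 at the transition state and a bond order of 0.47 for N7-C5. On how far each has come: C5-N6 has made 60% of its change in bond order, and N7-C5 has made 38% of its change in bond order. For the ring bond, N7-C9 has made 56% of its change in bond order. The bond between C9 and N6 shows a bond order of 1.20 for C9-N6. Over the whole set, the three forming and breaking bonds have made 51% of their change in bond order on average.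

The remaining question is how high the saddle point stands, and the convention is this: what follows is electronic energy at B3LYP-D3/TZVP in the gas phase wherever nothing else is named, with each barrier counted from the reactant as the data set optimised it on its own. The energies are the RGD1 data set's own, at B3LYP-D3/TZVP; the set assigned the saddle point to this reaction with a trained classifier and reports no path followed from it at a DFT level; bond orders and charges are ours, at B3LYP-D3(BJ)/def2-SVP on the data set's geometries. The data set lists this step in the opposite direction: the side told here as the reactant is the one that it lists as the product, and the barrier told here is counted from the data set's own energies of the saddle point and of that side. The calculation gives a barrier in electronic energy at B3LYP-D3/TZVP in the gas phase (above the reactant as the data set optimised it on its own) that comes to 54.5 kcal/mol. Between the two sides it gives a reaction energy of -29.1 kcal/mol in electronic energy at B3LYP-D3/TZVP in the gas phase (between the molecules of the two sides, each as the data set optimised it on its own). For the way back it gives an 83.7 kcal/mol reverse barrier in electronic energy at B3LYP-D3/TZVP in the gas phase (above the product as the data set optimised it on its own).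

The verdicts, item by item. On the barrier: the blind forecast of 33.0 kcal/mol for the barrier in electronic energy at B3LYP-D3/TZVP in the gas phase (above the reactant as the data set optimised it on its own) lies 21.5 kcal/mol under the calculated value. On the breaking bond to the formyl carbon: the blind forecast of 1.90 Å for C5-N6 at the transition state is 0.07 Å longer than the calculated value and counts as a hit. On the forming bond: the forecast of 1.75 Å for N7-C5 is 0.15 Å shorter than the calculated value and counts as a hit. On the look of the transition state: the blind forecast that the transition state would be central holds: this is a central transition state.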